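On seeing `C[CH:5](C)[CH:7]=O.CC(C)(N)[NH2:4]>>CC(C)(N)[NH:4][CH:7]=O.C[CH2:5]C` the forecaster pictured an exchange of partners across one small ring. Read from the drawing, two bonds form, N4-C7 and H4-C5, and two break, N4-H4 and C5-C7, and the reacting atoms form a ring of four atoms. The carbon C7 leaves C5 for N4, and H4 passes from N4 to C5, with propane as one of the two products. Partner A is `CC(C)(N)[NH2:4]`, which bears H4 and N4, and partner B is `C[CH:5](C)[CH:7]=O`, which bears C5 and C7.

The forecaster judged that a cyclic transition state of this size would have poorly matched orbitals. H4 would have to bridge N4 and C5 during the attack of the nitrogen lone pair on C7. The C5-C7 bond would be stretching in the same motion. The forecaster reasoned that the lone pair could add to the carbonyl carbon and that carbanion character developing at C5 would pull H4 across. It reasoned that nothing but two weak methyl groups would delocalise the charge on C5. The forecaster thought that the second amino group would make N4 a little less nucleophilic through inductive withdrawal. The forecaster concluded that the barrier would lie above those of ordinary addition steps. The forecaster argued that the step would trade a carbon-carbon single bond and a nitrogen-hydrogen bond for a strong amide carbon-nitrogen bond and a carbon-hydrogen bond. It reasoned that the step should therefore run downhill and that the transition state should be neither clearly early nor clearly late but central. At that point N4-C7 should be a stretched partial bond. N4-H4 should be elongated with H4 sitting between nitrogen and C5.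

The calculation can now be taken one item at a time, beginning with the geometry. The optimised transition state has a single imaginary frequency of 1539i cm-1. Of the stretching of the four forming and breaking bonds in the imaginary mode, H4-C5 makes up 63%. For the other bond to H4, of the stretching of the four forming and breaking bonds in the imaginary mode, N4-H4 makes up 36%.

The computed geometries give N4-C7 at 1.36 Å at the product end of the path and N4-C7 at 1.55 Å at the transition state. The forecast of 1.80 Å for N4-C7 came out 0.25 Å too long. Next comes N4-H4 at 1.02 Å at the reactant end of the path, then N4-H4 at 1.20 Å at the transition state. The forecast of 1.30 Å for N4-H4 came out 0.10 Å too long, which counts as a hit. Around C5 the optimised structures have H4-C5 at 1.10 Å at the product end of the path and H4-C5 at 1.55 Å at the transition state. The other bond at that atom shows C5-C7 at 1.52 Å at the reactant end of the path and C5-C7 at 2.19 Å at the transition state.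

Lengths alone leave open how far each bond has changed, and a second measure is needed. The bond orders are of Wiberg's kind, in the IAO basis and the charges are IAO charges, at B3LYP-D3(BJ)/def2-SVP. The bond order of N4-C7 at the transition state, 0.80, is larger than that of H4-C5, 0.26. In the same way, the bond order of N4-H4 at the transition state, 0.53, is larger than that of C5-C7, 0.36. Measured as progress, N4-C7 stands at 63% of its change in bond order at the transition state, and C5-C7 stands at 63% of its change in bond order. For the two bonds to H4, N4-H4 stands at 44% of its change in bond order, and H4-C5 stands at 27% of its change in bond order. The four forming and breaking bonds have made 49% of their change in bond order on average. As to the look of the transition state, the blind forecast that the transition state would be central holds: this is a central transition state. The path has a single stage, and along the path N4-H4 and H4-C5 change together. Along the path N4-H4 lags behind N4-C7.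

The atoms at the two ends of the exchange also carry charges worth following. At the nitrogen the calculation assigns a charge of -0.55 e on N4 at the reactant end of the path and a charge of -0.34 e on N4 at the transition state. The carbon that receives H4 shows a charge of -0.12 e on C5 at the reactant end of the path and a charge of -0.33 e on C5 at the transition state.

Energy is the remaining question. Barriers are counted from the separated molecules; unless something else is named they are given in electronic energy, in the gas phase, at ωB97M-V/def2-TZVP//B3LYP-D3(BJ)/def2-SVP. The step as a whole carries a reaction energy in electronic energy between the separate, relaxed molecules of the two sides at ωB97M-V/def2-TZVP//B3LYP-D3(BJ)/def2-SVP in the gas phase that comes to -14.1 kcal/mol. On the orbital side, the gap from the HOMO of partner B to the LUMO of partner A at B3LYP-D3(BJ)/def2-SVP, 8.0 eV, is larger than the gap from the HOMO of partner A to the LUMO of partner B at B3LYP-D3(BJ)/def2-SVP, 5.6 eV. Reaching the geometry of the transition state costs each partner energy, and the electronic distortion energy of partner B at B3LYP-D3(BJ)/def2-SVP in the gas phase, 66.3 kcal/mol, is larger than that of partner A, 21.5 kcal/mol. Once distorted, the partners meet with an electronic interaction energy of -30.0 kcal/mol between the two distorted partners at the transition state at B3LYP-D3(BJ)/def2-SVP in the gas phase. The 21.5 kcal/mol of electronic energy to distort partner A, the 66.3 kcal/mol of electronic energy to distort partner B and the electronic interaction energy of -30.0 kcal/mol between them add up to the barrier of 57.8 kcal/mol in electronic energy above the separated molecules at B3LYP-D3(BJ)/def2-SVP in the gas phase. For the step itself the calculation arrives at a barrier in electronic energy above the separated molecules at ωB97M-V/def2-TZVP//B3LYP-D3(BJ)/def2-SVP in the gas phase that comes to 65.8 kcal/mol. The blind forecast of 55.0 kcal/mol for the barrier in electronic energy above the separated molecules at ωB97M-V/def2-TZVP//B3LYP-D3(BJ)/def2-SVP in the gas phase came out 10.8 kcal/mol too low.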